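`[CH:4]#[N+:2][CH2-:1].COC(=O)O[CH:8]=[CH2:3]>>COC(=O)O[C@H:8]1[CH2:1][N:2]=[CH:4][CH2:3]1`

`C[C:4]#[N+:2][CH2-:1].COC(=O)O[CH:8]=[CH2:3]>>COC(=O)O[C@H:8]1[CH2:1][N:2]=[C:4](C)[CH2:3]1`

Read from left to right, both reactions drawn here are of one class: each is a 1,3-dipolar cycloaddition of a nitrile ylide to an alkene.

The one change between the two structures lies at C4 of the nitrile ylide: the hydrogen member carries a hydrogen atom on this carbon, the methyl member a methyl group. Each ylide is a chain of three atoms: C4 is triple-bonded to N2, which bears a formal positive charge, and N2 is joined to C1, a methylene end with a formal negative charge. The alkene partner is the same in both members: vinyl methyl carbonate, in which C8 carries the oxygen of the carbonate group and is double-bonded to the terminal carbon C3. Two bonds form in each reaction, C4-C3 and C1-C8, and none breaks. C3-C8 drops to a single bond. The varied group sits directly on an atom that gains a bond, at one end of the ylide. Each product is a five-membered ring of C1, N2, C4, C3 and C8, with one carbon-nitrogen double bond in the ring. C1 and C3 are ring methylene groups. The carbonate group stays on C8, now a ring carbon, and the hydrogen atom or the methyl group stays on the imine carbon C4.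

The geometries come from B3LYP-D3(BJ)/def2-SVP for both levels; either member's barrier starts from the separated molecules; gaps of 1.0 kcal/mol or less are left uncalled; the barriers are given in electronic energy, in the gas phase. For the hydrogen member the barrier at B3LYP/def2-SVP is 10.7 kcal/mol, for the methyl member it is 9.4 kcal/mol; between the two lies a gap of 1.3 kcal/mol, the methyl member being the lower. The hydrogen member comes to a barrier of 4.8 kcal/mol at B3LYP-D3(BJ)/def2-SVP, the methyl member to one of 3.2 kcal/mol: the methyl member has the lower barrier, by 1.6 kcal/mol. Between B3LYP/def2-SVP and B3LYP-D3(BJ)/def2-SVP the two barriers move by -5.9 kcal/mol (the hydrogen member) and -6.2 kcal/mol (the methyl member); the gap, the methyl member's barrier less the hydrogen member's, goes from -1.3 kcal/mol to -1.6 kcal/mol: a move of 0.3 kcal/mol. Taking the counted pairs of the class together, 84 pairs of 96 reactions, a gap moves by 0.5 kcal/mol in the median where a barrier moves by 6.9 kcal/mol (sizes alone), and by 1.0 kcal/mol or less in eight pairs of ten; of the 57 pairs with a called gap at B3LYP/def2-SVP the order is the same at B3LYP-D3(BJ)/def2-SVP for 50, the other way round for none and too close to call for 7; the class's count takes in this pair too. Where a further pair of the class comes in, the gap at B3LYP-D3(BJ)/def2-SVP is usually found within 1.0 kcal/mol of the gap at B3LYP/def2-SVP; against a gap's 0.5 kcal/mol, a barrier's own median move is 6.9 kcal/mol: twice as much or more; how true either level is lies outside these numbers. With 0.3 kcal/mol, the move of this pair's gap lies within the allowance of 1.0 kcal/mol; and the order stands: the lower barrier is the methyl member's at B3LYP/def2-SVP and at B3LYP-D3(BJ)/def2-SVP.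

How often such an estimate holds was counted on some computed cases of the class; for further cases it may hold less often.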